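The forecaster could see the structures, the bonds that change, the level and the medium, and it could see no number of the calculation. What does the drawing alone offer? The step is `CC[C:1]#[N+:5][CH2-:8].C/[CH:6]=[CH:4]\C=O>>CC[C:1]1=[N:5][CH2:8][C@@H:4](C=O)[C@H:6]1C`. As drawn, from left to right, this step is a 1,3-dipolar cycloaddition of a nitrile ylide to an alkene. Here partner A is `[CH2-:8][N+:5]#[C:1]CC`, which bears C1, N5 and C8, and partner B is `C/[CH:6]=[CH:4]\C=O`, which bears C4 and C6.

In partner A, C1 carries an ethyl group and is triply bonded to N5, which bears the formal positive charge, while C8 at the other end bears the formal negative charge. In partner B, a methyl group stands on C6 and the aldehyde group on C4. Two bonds form, C1-C6 and C8-C4, and C6-C4 drops to a single bond. The product carries a five-membered ring with a carbon-nitrogen double bond. Three things have to be known: how high the saddle point lies, how long the two forming bonds are there, and what kind of structure it is.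

The forecaster pictured partner A as strongly electron-rich and partner B as electron-poor. The forecaster expected the filled orbital of partner A to be concentrated on C8 (probably a mistake, since in such a nitrile ylide it is usually largest on the nitrile carbon, C1) and a large lobe of its empty orbital to lie on C1. The empty orbital of partner B should be largest at C6, and its filled orbital should be richer at C4. The forecaster reasoned that this push and pull would make the barrier low. The forecaster judged that the methyl group on C6 would nudge the barrier slightly upward. The forecaster reasoned that C1 would be the more electrophilic end (probably a mistake, since the nitrile carbon is usually the nucleophilic end of such an ylide) and the more directional one. C1-C6 should therefore be the shorter forming bond at the transition state, and C8-C4 should be the longer. The forecaster concluded that a low barrier and long forming bonds would make the transition state early.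

How high does the saddle point lie? Unless the sentence names something else, read every energy as electronic energy at PBE0-D3(BJ)/def2-TZVP on geometries from B3LYP-D3(BJ)/def2-SVP in the gas phase and every barrier as measured from the separated molecules. The first figure from the calculation is a barrier of 0.5 kcal/mol above the complex of the two partners, in electronic energy at PBE0-D3(BJ)/def2-TZVP//B3LYP-D3(BJ)/def2-SVP in the gas phase. A cross-check comes to a barrier of 2.1 kcal/mol above the separated molecules, in electronic energy at B3LYP/6-31G(d)//B3LYP-D3(BJ)/def2-SVP in the gas phase. The third figure is a barrier of -4.2 kcal/mol above the separated molecules, in electronic energy at PBE0-D3(BJ)/def2-TZVP//B3LYP-D3(BJ)/def2-SVP in the gas phase. The blind forecast of 6.0 kcal/mol for the barrier in electronic energy above the separated molecules at PBE0-D3(BJ)/def2-TZVP//B3LYP-D3(BJ)/def2-SVP in the gas phase proved 10.2 kcal/mol too high. Counted from the separated molecules this barrier is negative: the two first bind to a complex 4.7 kcal/mol below them, and the saddle point still lies below where they started.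

Where does the step end? The step as a whole has a reaction energy of -74.6 kcal/mol between the separate, relaxed molecules of the two sides, in electronic energy at PBE0-D3(BJ)/def2-TZVP//B3LYP-D3(BJ)/def2-SVP in the gas phase.

What does reaching the saddle point cost each partner, and what comes back? The electronic distortion energy of partner A at B3LYP-D3(BJ)/def2-SVP in the gas phase, 5.2 kcal/mol, is larger than that of partner B, 3.7 kcal/mol. Against these costs stands an electronic interaction energy of -13.2 kcal/mol between the two distorted partners at the transition state at B3LYP-D3(BJ)/def2-SVP in the gas phase. Which pair of frontier orbitals lies closest? The gap from the HOMO of partner A to the LUMO of partner B at B3LYP-D3(BJ)/def2-SVP, 3.4 eV, is smaller than the gap from the HOMO of partner B to the LUMO of partner A at B3LYP-D3(BJ)/def2-SVP, 6.8 eV.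

Next come the forming bonds, where a distance can be read directly. The optimised structure has a C1-C6 distance of 2.34 Å at the transition state. The forecast of 2.25 Å for C1-C6 proved 0.09 Å too short, which counts as a hit. For the other new bond, the saddle point has a C8-C4 distance of 2.82 Å. The forecast of 2.55 Å for C8-C4 proved 0.27 Å too short. The ring of the product has a C1-C6 distance of 1.53 Å at the product end of the path and a C8-C4 distance of 1.54 Å.

Does a distance say how much bond exists? A second measure is needed. Charges are IAO charges and bond orders are Wiberg bond orders in the IAO basis, at B3LYP-D3(BJ)/def2-SVP. How much charge has crossed between the partners? Partner A has given up 0.22 e of charge at the transition state, and partner B has taken up 0.22 e of charge at the transition state. What of the bonds themselves? The bond order of C1-C6 at the transition state, 0.25, is larger than that of C8-C4, 0.11. Among the bonds already present, the calculation has a C6-C4 bond order of 1.58 at the transition state and a C8-N5 bond order of 1.51. How far have the forming bonds travelled? C1-C6 stands at 22% of its change in bond order, and C8-C4 stands at 10% of its change in bond order. The two forming bonds have made 16% of their change in bond order on average.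

Where does the structure stand between the two ends of the path? The blind forecast that the transition state would be early holds: the saddle point is early.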